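Let's start with what sits where on the drawing, and you can do this part with nothing but your eyes. Here is the step: `F[C:8](F)(F)[C:3](=[O:2])[N-:7][Br:6]>>F[C:8](F)(F)[N:7]=[C:3]=[O:2].[Br-:6]`. Take C3 on the left. It has three neighbours: O2, N7 and C8, the carbon of the trifluoromethyl group. N7 in turn is bonded to C3 and to the bromine Br6, and it holds the formal negative charge. Now read the right-hand side. There C3 is bonded to O2 and N7, the trifluoromethyl group stands on N7, and Br6 is a free ion that carries the negative charge. As drawn, from left to right, this step is a Hofmann rearrangement of an N-haloamide anion to an isocyanate and a halide ion.

What has to change, then? Compare the two sides atom by atom and you can name it yourself. C8-N7 forms. C8-C3 breaks. N7-Br6 breaks. C3-N7 rises to a double bond. The three fluorine atoms stay on C8 from one side to the other. So one bond forms and two break, and you now have three drawn bond changes to follow along the path, plus a saddle point to find.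

Two conventions now, for everything that comes. The level is B3LYP-D3(BJ)/ma-def2-SVP (with p functions on hydrogen) in a conductor-like polarizable continuum model of water and the energies are given in electronic energy, unless something else is named; a barrier is counted from the minimum at the reactant end of the path; the geometries were optimised in that medium too. The bond orders are of Wiberg's kind, in the IAO basis and the charges are IAO charges.

Put your eye on C8-N7, C8-C3 and N7-Br6. 26% into the stretch of the path in which the bonds change, the electronic energy at B3LYP-D3(BJ)/ma-def2-SVP (with p functions on hydrogen) in a conductor-like polarizable continuum model of water stands at 21.5 kcal/mol above the minimum at the reactant end of the path; C8-N7 is 2.22 Å long (bond order 0.10), C8-C3 is 1.79 Å long (0.62), N7-Br6 is 2.30 Å long (0.71).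

Where does the transition state lie? The transition state lies at 47% of the stretch of the path in which the bonds change. How high does it stand? The climb comes out as a barrier of 29.3 kcal/mol in electronic energy above the minimum at the reactant end of the path at B3LYP-D3(BJ)/ma-def2-SVP (with p functions on hydrogen) in a conductor-like polarizable continuum model of water. Beside it stands a barrier of 33.0 kcal/mol in electronic energy above the minimum at the reactant end of the path at ωB97M-V/def2-TZVP//B3LYP-D3(BJ)/ma-def2-SVP (with p functions on hydrogen) in a conductor-like polarizable continuum model of water.

How far have the three bonds moved at that saddle point? The three forming and breaking bonds have made 49% of their change in bond order at the transition state, on average: by that measure (under 40% early, over 60% late) it is central; where it lies on the way, in per cent of the stretch, is another measure.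

Now, do the bonds change together or one after the other? Along the path C8-N7 lags behind N7-Br6. Bond by bond, C8-C3 reaches half of its change at 40% of the stretch of the path in which the bonds change, N7-Br6 reaches half of its change at 41% of that stretch and C8-N7 reaches half of its change at 65% of that stretch. The path runs in one stage.

Stay with C8-N7, C8-C3 and N7-Br6 on the other side of the saddle point. 99% into the stretch of the path in which the bonds change, the electronic energy at B3LYP-D3(BJ)/ma-def2-SVP (with p functions on hydrogen) in a conductor-like polarizable continuum model of water stands at 14.5 kcal/mol below the minimum at the reactant end of the path; C8-N7 is 1.51 Å long (bond order 0.93), C8-C3 is 2.14 Å long (0.05), N7-Br6 is 2.97 Å long (0.01). Note that the point at 99% of that stretch is not the path's end: its energy stands 25.1 kcal/mol above the minimum at the product end of the path. The calculation gives a reaction energy of -39.6 kcal/mol in electronic energy between the minima at the two ends of the path at B3LYP-D3(BJ)/ma-def2-SVP (with p functions on hydrogen) in a conductor-like polarizable continuum model of water.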